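Problem. A methoxy, amino diene falls apart into a vinyl ether and an aminoalkyne: `C=[CH:5]/[CH:3]=[C:6](/N)[O:1]C>>C=[CH:5][O:1]C.N[C:6]#[CH:3]`. How high is the barrier, and how long are the three forming and breaking bonds, C5-O1, C3-C5 and C6-O1, at the transition state? Barriers are counted from the reactant as the data set optimised it on its own; unless something else is named they are given in electronic energy, in the gas phase, at B3LYP-D3/TZVP. The RGD1 data set reports no path followed from this saddle point at a DFT level; it assigned the saddle point to this reaction with a trained classifier; the energies, at B3LYP-D3/TZVP, are the set's own, and the bond orders and charges are ours, at B3LYP-D3(BJ)/def2-SVP on the set's geometries.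

Solution. Read the reactant `C=[CH:5]/[CH:3]=[C:6](/N)[O:1]C` as drawn. C6 carries the amino group and the methoxy oxygen O1, and it is double-bonded to C3. C3 is single-bonded to C5, and C5 belongs to the vinyl group. In the products, `C=[CH:5][O:1]C` has O1 sitting on C5, while `N[C:6]#[CH:3]` keeps C6 and C3 with the amino group and shows a triple bond between the two carbons.

Setting the two sides next to each other gives the bookkeeping. C5-O1 forms. C3-C5 breaks. C6-O1 breaks. C6-C3, drawn double in the reactant, is drawn triple in the product. The four atoms O1, C6, C3 and C5 make up a ring of four at the transition state, so the methoxy group and the vinyl group swap partners inside one small ring.

What does that ring look like at the saddle point? The calculation gives 1.68 Å for C5-O1 and 1.52 Å for C3-C5 and 2.26 Å for C6-O1 at the transition state.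

How much bonding do those distances stand for? A word on terms: by bond order is meant the Wiberg bond order in the IAO basis, by charge the IAO charge, at B3LYP-D3(BJ)/def2-SVP on the data set's geometries. The calculation gives a C5-O1 bond order of 0.60 at the transition state, a C3-C5 bond order of 0.93 and a C6-O1 bond order of 0.19. For the carbon pair that ends up as the alkyne it gives a C6-C3 bond order of 1.84.

Which of the three bonds has come furthest in this one picture? On the two breaking bonds: C6-O1 stands at 81% of its change in bond order, and C3-C5 stands at 13% of its change in bond order. For the new bond to oxygen, C5-O1 stands at 55% of its change in bond order. Over the set, the three forming and breaking bonds have made 50% of their change in bond order on average, and this is a central transition state.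

Where does the charge sit while O1 hangs between its two carbons? The calculation finds O1 with a charge of -0.49 e at the transition state and C6 with a charge of 0.16 e.

Now the main question: what does it cost to reach this four-membered arrangement? The calculation gives a 96.5 kcal/mol barrier in electronic energy at B3LYP-D3/TZVP in the gas phase (above the reactant as the data set optimised it on its own).

How do the two products compare with the diene in energy? The calculation gives a 45.8 kcal/mol reaction energy in electronic energy at B3LYP-D3/TZVP in the gas phase (between the molecules of the two sides, each as the data set optimised it on its own).

And what about the way back, with the vinyl ether and the aminoalkyne recombining? For that direction the calculation gives a reverse barrier of 50.7 kcal/mol in electronic energy at B3LYP-D3/TZVP in the gas phase (above the separate products, each as the data set optimised it on its own).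

In short: a barrier of 96.5 kcal/mol in electronic energy at B3LYP-D3/TZVP in the gas phase (above the reactant as the data set optimised it on its own); C5-O1 at 1.68 Å and C3-C5 at 1.52 Å and C6-O1 at 2.26 Å at the transition state.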